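In `[CH:6]#[N+:4][CH2-:9]`, each end carries only hydrogen beside N4: C6 has one hydrogen and C9 has two. In `[CH2:7]=[C:2](C)C1CCCC1`, the two ends of the double bond differ. C2 bears a methyl group and a cyclopentyl group, while C7 is a bare methylene end. The reaction as drawn is `[CH:6]#[N+:4][CH2-:9].C[C:2](C1CCCC1)=[CH2:7]>>C[C@:2]1(C2CCCC2)[CH2:9][N:4]=[CH:6][CH2:7]1`. As drawn, from left to right, this step is a 1,3-dipolar cycloaddition of a nitrile ylide to an alkene. Two bonds form, C6-C7 and C9-C2, and C7-C2 drops to a single bond. C2 then carries four carbon neighbours: the methyl carbon, the cyclopentyl carbon, C9 and C7. The product `C[C@@]1(C2CCCC2)CC=NC1` holds a five-membered ring with a carbon-nitrogen double bond in it.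

How hard should this step be, judged from the structures alone? The forecaster reasoned that the dipole is already so reactive that the intrinsic barrier should be low. The forecaster thought that the alkyl groups on C2 would raise the occupied frontier orbital of the alkene. It expected the main expense to lie in bending the linear dipole and pyramidalizing C2. The forecaster reasoned that two strong carbon-carbon sigma bonds and a carbon-nitrogen double bond would replace the pi bonds of a charge-separated dipole and of the alkene, and it expected a strongly exothermic step. It thought that the new quaternary carbon would temper this slightly.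

Unless something else is named, barriers are counted from the separated molecules and given in electronic energy, in the gas phase, at ωB97M-V/def2-TZVP//B3LYP-D3(BJ)/def2-SVP. For this saddle point the calculation arrives at a barrier of 10.4 kcal/mol at ωB97M-V/def2-TZVP//B3LYP-D3(BJ)/def2-SVP in the gas phase, in electronic energy, above the separated molecules. The blind forecast of 8.0 kcal/mol for the barrier in electronic energy above the separated molecules at ωB97M-V/def2-TZVP//B3LYP-D3(BJ)/def2-SVP in the gas phase proved 2.4 kcal/mol too low.

Other methods can be applied to the very same structures, and a review has to keep apart what each of them gives. Keeping the structures of the saddle point and of the minima on both sides as B3LYP-D3(BJ)/def2-SVP gave them, the barrier in electronic energy above the separated molecules in the gas phase is 7.6 kcal/mol at B3LYP-D3(BJ)/def2-SVP, 6.8 kcal/mol at PBE0-D3(BJ)/def2-SVP, 8.1 kcal/mol at PBE0-D3(BJ)/def2-TZVP, 11.7 kcal/mol at ωB97X-D/def2-TZVP and 10.4 kcal/mol at ωB97M-V/def2-TZVP. Set beside the geometry's own level, in electronic energy in the gas phase, the change from B3LYP-D3(BJ)/def2-SVP to PBE0-D3(BJ)/def2-SVP//B3LYP-D3(BJ)/def2-SVP moves the barrier, counted from the separated molecules, by 0.8 kcal/mol: the two values count as about the same. On the second comparison, in electronic energy in the gas phase, the change from B3LYP-D3(BJ)/def2-SVP to PBE0-D3(BJ)/def2-TZVP//B3LYP-D3(BJ)/def2-SVP moves the barrier, counted from the separated molecules, by 0.5 kcal/mol: the two values count as about the same. Beside these two stands a third shift: in electronic energy in the gas phase, the change from B3LYP-D3(BJ)/def2-SVP to ωB97X-D/def2-TZVP//B3LYP-D3(BJ)/def2-SVP raises the barrier, counted from the separated molecules, by 4.1 kcal/mol.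

What remains is where the step leads. The path closes with a -72.2 kcal/mol reaction energy at ωB97M-V/def2-TZVP//B3LYP-D3(BJ)/def2-SVP in the gas phase, in electronic energy, between the minima at the two ends of the path. The geometry's own method has a -64.7 kcal/mol reaction energy at B3LYP-D3(BJ)/def2-SVP in the gas phase, in electronic energy, between the minima at the two ends of the path. The separated species give a -75.2 kcal/mol reaction energy at ωB97M-V/def2-TZVP//B3LYP-D3(BJ)/def2-SVP in the gas phase, in electronic energy, between the separate, relaxed molecules of the two sides. The blind forecast of -62.0 kcal/mol for the reaction energy in electronic energy between the separate, relaxed molecules of the two sides at ωB97M-V/def2-TZVP//B3LYP-D3(BJ)/def2-SVP in the gas phase proved 13.2 kcal/mol too high.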